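A: Start with what the forecaster could see: the two drawn structures, `CC(=O)C(C)N(C)C=O` and `CC(=O)N(C)C(C)C=O`, the list of bonds that change, and the method. It saw no energy, no length and no bond order from the calculation.

B: And the drawing itself, what does it say?

A: The labelled reaction is `C[C:4](=O)[CH:6](C)[N:3](C)[CH:1]=O>>C[C:4](=O)[N:3](C)[CH:6](C)[CH:1]=O`. C6 and N3 are neighbours and stay bonded on both sides. The acetyl carbon C4 sits on C6 and the formyl carbon C1 sits on N3. C6-C4 breaks and N3-C4 forms. N3-C1 breaks and C6-C1 forms. The two acyl groups swap places.

B: How did the forecaster get from there to a barrier?

A: The forecaster pictured both acyl carbons as bridging between carbon and nitrogen in one event. It reasoned that such a ring of four reacting atoms would overlap poorly. It thought the nitrogen lone pair could help by attacking the ketone carbon, but it expected that pair to be tied up with the formyl carbonyl. Parting two sigma bonds at once should therefore cost a lot, in the forecaster's view.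

B: And the place of the saddle point along the path?

A: The forecaster judged the two sides to be close in energy, and it assumed that the better amide would offset the lost ketone. From a balanced exchange it expected a central transition state. It guessed that both bonds at C4 would be stretched partial bonds, and it expected the one to nitrogen to be somewhat further on.

B: Then take the geometry. What does the optimised saddle point look like at C4?

A: The bond that opens comes out as a C6-C4 distance of 2.10 Å at the transition state, against a C6-C4 distance of 1.54 Å at the reactant end of the path. On that length, the blind forecast of 2.05 Å for C6-C4 at the transition state is 0.05 Å shorter than the calculated value and counts as a hit.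

B: And the bond to nitrogen?

A: The optimised structure has an N3-C4 distance of 1.51 Å, and the same bond ends as an N3-C4 distance of 1.39 Å at the product end of the path. The blind forecast of 1.95 Å for N3-C4 at the transition state is 0.44 Å longer than the calculated value.

B: The formyl side?

A: There the saddle point shows an N3-C1 distance of 1.49 Å and a C6-C1 distance of 2.34 Å.

B: Which motion carries the system over the top?

A: The structure has a single imaginary frequency of 414i cm-1, and of the stretching of the four forming and breaking bonds in the imaginary mode, C6-C4 makes up 88%.

B: How far has each bond come? State the convention.

A: For what comes next, the bond orders are of Wiberg's kind, in the IAO basis and the charges are IAO charges, at B3LYP-D3(BJ)/def2-SVP. On the acetyl side, N3-C4 stands at 67% of its change in bond order at the transition state and C6-C4 stands at 64% of its change in bond order. On the formyl side, N3-C1 stands at 32% of its change in bond order and C6-C1 stands at 17% of its change in bond order.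

B: And over all four bonds?

A: By the same count, the four forming and breaking bonds have made 45% of their change in bond order on average. Regarding the position on the path, the blind forecast that the transition state would be central holds: this is a central transition state.

B: Now the energies. Under which convention?

A: This one: unless something else is named, an energy here is an electronic energy at M06-2X/def2-TZVP on geometries from B3LYP-D3(BJ)/def2-SVP in the gas phase, and a barrier is counted from the minimum at the reactant end of the path. The two ends are separated by a reaction energy in electronic energy between the minima at the two ends of the path at M06-2X/def2-TZVP//B3LYP-D3(BJ)/def2-SVP in the gas phase that comes to 6.5 kcal/mol. At this level, the two sides lie further apart in energy than the forecaster had judged.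

B: How high is the climb?

A: The calculation finds a barrier in electronic energy above the minimum at the reactant end of the path at M06-2X/def2-TZVP//B3LYP-D3(BJ)/def2-SVP in the gas phase that comes to 80.2 kcal/mol. As to that height, the blind forecast of 55.0 kcal/mol for the barrier in electronic energy above the minimum at the reactant end of the path at M06-2X/def2-TZVP//B3LYP-D3(BJ)/def2-SVP in the gas phase lies 25.2 kcal/mol under the calculated value.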